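In `Clc1ccc([N:4]=[N+:3]=[N-:6])cc1.CO[CH:9]=[CH2:5]>>CO[C@H:9]1[N:4](c2ccc(Cl)cc2)[N:3]=[N:6][CH2:5]1`, the chlorophenyl group sits on N4 of the azide, N3 in the middle of the chain carries the formal positive charge, and N6 at the far end carries the formal negative charge. On the alkene, C9 bears the methoxy group and one hydrogen, and C5 is a methylene end.

The step drawn here, read from left to right, is a 1,3-dipolar cycloaddition of an azide to an alkene.

The drawn product joins N4 to C9 and N6 to C5, so two new bonds form, and a ring of five atoms closes through C9, N4, N3, N6 and C5. N4-N3 drops to a single bond, and C9-C5 drops to a single bond. The methoxy group stays on C9, and the chlorophenyl group stays on N4, now a ring nitrogen.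

At the transition state, the reacting atoms form a ring of five atoms. This saddle point and the minima on both sides were optimised at B3LYP-D3(BJ)/def2-SVP in gas phase; every other level here is a single point on those geometries. How high is the barrier to this ring at the level of the geometry? How far does the number differ at the other levels?

What follows is electronic energy at B3LYP-D3(BJ)/def2-SVP in the gas phase, with each barrier counted from the separated molecules, wherever nothing else is named. One comparison concerns the dispersion term: at B3LYP-D3(BJ)/def2-SVP, in electronic energy, the D3(BJ) dispersion term lowers the barrier, counted from the separated molecules, by 6.3 kcal/mol. Two further comparisons keep that functional and its dispersion term and change the basis set. Taking the basis sets in turn, in electronic energy in the gas phase, the change from B3LYP-D3(BJ)/def2-SVP to B3LYP-D3(BJ)/6-31G(d)//B3LYP-D3(BJ)/def2-SVP lowers the barrier, counted from the separated molecules, by 2.0 kcal/mol. Next, in electronic energy in the gas phase, the change from B3LYP-D3(BJ)/def2-SVP to B3LYP-D3(BJ)/def2-TZVP//B3LYP-D3(BJ)/def2-SVP raises the barrier, counted from the separated molecules, by 3.9 kcal/mol.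

With the shifts in hand, the barriers themselves come in the same order of levels. Level after level on the same structures (the saddle point and the minima on both sides, from B3LYP-D3(BJ)/def2-SVP), the barrier in electronic energy above the separated molecules in the gas phase reads 12.5 kcal/mol at B3LYP-D3(BJ)/def2-SVP, 18.8 kcal/mol at B3LYP/def2-SVP, 10.5 kcal/mol at B3LYP-D3(BJ)/6-31G(d) and 16.4 kcal/mol at B3LYP-D3(BJ)/def2-TZVP.

What remains is the energy of the whole step, from the separated azide and alkene to the ring product. The step comes with a -28.5 kcal/mol reaction energy at B3LYP-D3(BJ)/def2-SVP in the gas phase, in electronic energy, between the separate, relaxed molecules of the two sides. Next in the same order stands a -21.1 kcal/mol reaction energy at B3LYP/def2-SVP//B3LYP-D3(BJ)/def2-SVP in the gas phase, in electronic energy, between the separate, relaxed molecules of the two sides. The two remaining entries are a -31.2 kcal/mol reaction energy at B3LYP-D3(BJ)/6-31G(d)//B3LYP-D3(BJ)/def2-SVP in the gas phase, in electronic energy, between the separate, relaxed molecules of the two sides and a -22.0 kcal/mol reaction energy at B3LYP-D3(BJ)/def2-TZVP//B3LYP-D3(BJ)/def2-SVP in the gas phase, in electronic energy, between the separate, relaxed molecules of the two sides. Outside that comparison, ωB97M-V/def2-TZVP, which benchmarks usually find more accurate, gives this step a barrier of 19.5 kcal/mol and a reaction energy of -31.8 kcal/mol on the same geometries.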